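`C/[N:9]=[C:3](\C)[CH-:8][N+:5]#[C:7]c1cccc([N+](=O)[O-])c1`

A methyl group sits on N9, a second methyl group sits on C3, and a nitrophenyl group, with its nitro group meta to the point of attachment, sits on C7, as the reaction drawn here has it: `C/[N:9]=[C:3](\C)[CH-:8][N+:5]#[C:7]c1cccc([N+](=O)[O-])c1>>C[n:9]1[c:3](C)[cH:8][n:5][c:7]1-c1cccc([N+](=O)[O-])c1`. The step drawn here, read from left to right, is a ring closure of a C-imidoyl nitrile ylide to an imidazole.

N9 is the nitrogen of the imidoyl unit, drawn with a double bond to C3. C3 is also bonded to C8, which bears one hydrogen and the formal negative charge. C8 is bonded to N5, the atom with the formal positive charge, and N5 is drawn with a triple bond to C7. Leaving the nitro group aside, the reactant has its two formal charges on neighbouring atoms, and these five atoms form an open chain with N9 at one end and C7 at the other. The new bond is C7-N9, which joins the two ends of that chain and closes the ring. The imidazole of the product has five ring atoms, three carbons and two nitrogens, and its ring is drawn with no formal charge. C3-N9, drawn double in the reactant, C7-N5, drawn triple, and C8-C3, drawn single, are all ring bonds of the imidazole. In the product N9 is bonded to three carbons: its methyl carbon, C3 and C7. C7 is bonded to two nitrogens and to a ring carbon of the nitrophenyl group.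

The zero of every barrier is the reactant at its lowest located minimum; barriers are told in electronic energy, at B3LYP-D3(BJ)/def2-SVP; no structure was relaxed in a solvent model: each such model acts on the gas-phase geometries as they are. From the gas phase to a conductor-like polarizable continuum model of acetonitrile this step's barrier goes from 1.4 kcal/mol to 2.2 kcal/mol: the change of medium shifts the barrier by +0.8 kcal/mol. Across the 64 steps counted in this class, this change of medium moves the barrier by +0.9 kcal/mol in the median; +0.4 kcal/mol to +1.3 kcal/mol covers eight of ten steps; this step is one of the counted; it lies within that span. For a further step that belongs to this class, the barrier in the conductor-like model of acetonitrile is estimated as the one in the gas phase plus 0.9 kcal/mol; that estimate has a margin of 0.5 kcal/mol, the span's greatest distance from the median; the margin is as wide as the shift scatters in the class and says nothing of a model's accuracy; the margin of this class is larger than half of its median shift (0.5 kcal/mol against 0.9 kcal/mol): in eight of ten counted steps the barrier shifts the same way, by +0.4 kcal/mol at one end and +1.3 kcal/mol at the other. Worked through for this step, 1.4 kcal/mol plus 0.9 kcal/mol equals 2.3 kcal/mol; the calculation in the conductor-like model of acetonitrile gives 2.2 kcal/mol, and that leaves 0.1 kcal/mol, inside the margin; with nothing added the gap would be 0.8 kcal/mol.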